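`C[N+:2]([CH-:6][C:3](Cl)=[CH2:7])=[CH2:8]`

A methyl group sits on the nitrogen N2 and a chlorine atom sits on C3 in the reaction as drawn, `C[N+:2]([CH-:6][C:3](Cl)=[CH2:7])=[CH2:8]>>C[N:2]1[CH:6]=[C:3](Cl)[CH2:7][CH2:8]1`. The step drawn here, read from left to right, is a 1,5-electrocyclisation of a C-vinyl azomethine ylide. In the reactant `[CH2:7]=[C:3](Cl)[CH-:6][N+:2](=[CH2:8])C`, N2 carries a formal positive charge and has three neighbours: the methyl carbon, the methylene end C8, joined by a double bond, and C6, joined by a single bond. C6 bears one hydrogen and the formal negative charge, and on its other side it is bonded to C3. C3 holds the chlorine atom and a double bond to C7, a second methylene end. Read along the chain, the atoms run C8, N2, C6, C3, C7, so both ends of the chain are carbons bearing two hydrogens and no other substituent. The methyl group and the chlorine atom stand on inner atoms of this chain. C8-C7 forms, joining the two ends, and it is the one bond that forms. In the same step, N2-C8 drops to a single bond and C3-C7 drops to a single bond, while C6-C3 rises to a double bond. The product `C[N:2]1[CH:6]=[C:3](Cl)[CH2:7][CH2:8]1` has no formal charges and holds a new ring of five atoms, with the methyl group on the ring nitrogen N2. Its ring double bond joins C6, which bears one hydrogen, to C3, which bears the chlorine atom, and C7 and C8 are now neighbouring methylene groups. Gas phase, electronic energies, barriers from the reactant at its lowest located minimum; the geometries come from B3LYP-D3(BJ)/def2-SVP. From M06-2X/def2-TZVP to ωB97M-V/def2-TZVP this step's barrier goes from 11.3 kcal/mol to 9.8 kcal/mol: by -1.5 kcal/mol. Among the 93 steps of its class computed alike the median move is -1.6 kcal/mol; between -2.4 kcal/mol and -1.4 kcal/mol lie eight of ten: this step lies inside that span. A next step of this class computed alike: its barrier at M06-2X/def2-TZVP plus the class's median, give or take 0.8 kcal/mol, is what to expect at ωB97M-V/def2-TZVP: it held in eight of ten or more of these steps. For this step the sum is 9.7 kcal/mol and the barrier at ωB97M-V/def2-TZVP 9.8 kcal/mol: 0.1 kcal/mol apart, within the allowance; with nothing added the two barriers lie 1.5 kcal/mol apart; this step is itself among the 93 steps counted.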